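How high is the barrier of this one step? Here is the step as drawn: `c1(OC(C)C)nc([C@@H]2[C@@H]3CN(C2)CC3)c[n:7]c1.C=C[CH2:3][Br:2]>>C1[C@@H]2CCN1C[C@@H]2c1nc(OC(C)C)c[n+:7](c1)[CH2:3]C=C.[Br-:2]`

In kind, the step is a halide displacement at carbon by a pyridine-type nitrogen.

What has to change? Two bonds are involved: N7-C3 forms and C3-Br2 breaks. The substrate holds three nitrogens: N7, a second nitrogen in the same six-membered ring, and the nitrogen of the saturated bicycle. The drawing places the allyl group on N7 alone, and in the product that atom bears the formal positive charge. Each ring carbon next to N7 carries a hydrogen; the isopropoxy group and the bicycle sit on the ring carbons one bond further out. C3 is a methylene carbon between the bromine and the carbon-carbon double bond.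

What needs to be known about the transition state? How close do N7 and C3 stand there, and how far apart are C3 and Br2? For the breaking bond, the calculation gives C3-Br2 at 1.96 Å at the start of the path, beside C3-Br2 of length 2.59 Å at the transition state. For the forming bond, the optimised structures have N7-C3 at 1.91 Å in the transition state, beside N7-C3 measuring 1.48 Å at the product end of the path.

How much bonding does each of these distances carry? On that question, Wiberg bond orders and charges are from GFN2-xTB. The two changing bonds show a bond order of 0.40 for N7-C3 in the transition structure and a bond order of 0.40 for C3-Br2.

Which partner supplies the electrons for the new bond? The substrate has given up charge at the saddle point, and the allyl bromide has taken up charge at the transition state.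

That leaves the opening question. The geometries and energies were taken from OrbMol v2, which is a neural network potential. For the figure itself, counting starts at the complex of both partners, in gas-phase electronic energy, where nothing else is named. In the calculation, this step carries a 30.8 kcal/mol barrier. The path started from a single starting conformer. The potential was fitted to ωB97M-V/def2-TZVPD.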